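Which groups sit on the reacting atoms? The reaction as drawn is `C[C:3]#[N+:4][S-:7].CCO[CH:8]=[C:6](C)C>>CCO[C@@H:8]1[C:3](C)=[N:4][S:7][C:6]1(C)C`. In the first molecule a methyl group sits on C3, and N4 joins C3 to S7. N4 carries the positive formal charge and S7 the negative one. In the second molecule an ethoxy group sits on C8, and two methyl groups sit on C6.

Which bonds must change? C3-C8 and S7-C6 are the new bonds. C3-N4 drops to a double bond, and C8-C6 drops to a single bond. The drawn product holds a five-membered ring.

As drawn, from left to right, this step is a 1,3-dipolar cycloaddition of a nitrile sulfide to an alkene.

What might one look for from these structures? The forecaster reasoned that the ethoxy group made C6 the nucleophilic end of the alkene. The forecaster judged the pairing of C3 with C8 and of S7 with C6 to be electronically mismatched. It expected a barrier above that of a well-matched nitrile sulfide addition. It reasoned that a reactive dipole and a good partner would keep that barrier in check. The forecaster thought the dipole unstable, with a weak nitrogen-sulfur linkage. It expected the trade of two pi bonds for two new sigma bonds to release energy. It expected the new carbon-sulfur bond to give some of that gain back.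

How high is the climb? Energies are given in electronic energy at ωB97M-V/def2-TZVP//B3LYP-D3(BJ)/def2-SVP in the gas phase, unless something else is named, and a barrier is counted from the separated molecules. The calculation finds a 14.7 kcal/mol barrier in electronic energy above the separated molecules at ωB97M-V/def2-TZVP//B3LYP-D3(BJ)/def2-SVP in the gas phase. For this barrier, the blind forecast of 19.0 kcal/mol for the barrier in electronic energy above the separated molecules at ωB97M-V/def2-TZVP//B3LYP-D3(BJ)/def2-SVP in the gas phase was 4.3 kcal/mol too high.

What does the same saddle point cost in other kinds of energy? Zero-point energy comes in first, with a 15.6 kcal/mol barrier in electronic energy with zero-point energy above the separated molecules at ωB97M-V/def2-TZVP//B3LYP-D3(BJ)/def2-SVP in the gas phase. Enthalpy brings a 15.0 kcal/mol barrier in enthalpy above the separated molecules at ωB97M-V/def2-TZVP//B3LYP-D3(BJ)/def2-SVP in the gas phase. Free energy then gives a 27.9 kcal/mol barrier in free energy (harmonic, 1 atm) above the separated molecules at ωB97M-V/def2-TZVP//B3LYP-D3(BJ)/def2-SVP in the gas phase.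

The treatment of low modes after Grimme places the entropy of each vibration between that of a harmonic oscillator and that of a free rotor, closer to the rotor the softer the vibration, while zero-point energy and enthalpy stay harmonic. That treatment yields a 28.2 kcal/mol barrier in free energy (low modes after Grimme, 1 atm) above the separated molecules at ωB97M-V/def2-TZVP//B3LYP-D3(BJ)/def2-SVP in the gas phase. The other standard state comes with a 26.0 kcal/mol barrier in free energy (harmonic, 1 M) above the separated molecules at ωB97M-V/def2-TZVP//B3LYP-D3(BJ)/def2-SVP in the gas phase. Its counterpart is a 26.3 kcal/mol barrier in free energy (low modes after Grimme, 1 M) above the separated molecules at ωB97M-V/def2-TZVP//B3LYP-D3(BJ)/def2-SVP in the gas phase.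

What do other levels say on the same geometries? Side by side, the barrier in electronic energy above the separated molecules in the gas phase, always with the saddle point and the minima on both sides as optimised at B3LYP-D3(BJ)/def2-SVP, comes to 9.8 kcal/mol at B3LYP-D3(BJ)/def2-SVP, 10.1 kcal/mol at B3LYP-D3(BJ)/6-31G(d), 16.2 kcal/mol at M06-2X/def2-TZVP, 9.5 kcal/mol at PBE0-D3(BJ)/def2-SVP and 14.7 kcal/mol at ωB97M-V/def2-TZVP. One shift stands out in that row: in electronic energy in the gas phase, the change from B3LYP-D3(BJ)/def2-SVP to M06-2X/def2-TZVP//B3LYP-D3(BJ)/def2-SVP raises the barrier, counted from the separated molecules, by 6.4 kcal/mol. Two others complete it: in electronic energy in the gas phase, the change from B3LYP-D3(BJ)/def2-SVP to B3LYP-D3(BJ)/6-31G(d)//B3LYP-D3(BJ)/def2-SVP moves the barrier, counted from the separated molecules, by 0.3 kcal/mol, which counts as about the same, and in electronic energy in the gas phase, the change from B3LYP-D3(BJ)/def2-SVP to PBE0-D3(BJ)/def2-SVP//B3LYP-D3(BJ)/def2-SVP moves the barrier, counted from the separated molecules, by 0.3 kcal/mol, which counts as about the same.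

What does a continuum solvent do to the barrier? For the first medium, going from the gas phase to a conductor-like polarizable continuum model of toluene at B3LYP-D3(BJ)/def2-SVP, in electronic energy, raises the barrier, counted from the separated molecules, by 1.8 kcal/mol, and going from the gas phase to the SMD (solvation model based on density) continuum model of toluene at B3LYP-D3(BJ)/def2-SVP, in electronic energy, raises the barrier, counted from the separated molecules, by 3.1 kcal/mol. For the second, going from the gas phase to a conductor-like polarizable continuum model of acetonitrile at B3LYP-D3(BJ)/def2-SVP, in electronic energy, raises the barrier, counted from the separated molecules, by 3.3 kcal/mol, and going from the gas phase to the SMD (solvation model based on density) continuum model of acetonitrile at B3LYP-D3(BJ)/def2-SVP, in electronic energy, raises the barrier, counted from the separated molecules, by 4.1 kcal/mol.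

Where does the step lead? The path has a reaction energy in electronic energy between the minima at the two ends of the path at B3LYP-D3(BJ)/def2-SVP in the gas phase that comes to -27.6 kcal/mol. It also has a reaction energy in electronic energy between the minima at the two ends of the path at ωB97M-V/def2-TZVP//B3LYP-D3(BJ)/def2-SVP in the gas phase that comes to -37.4 kcal/mol. The step has a reaction energy in electronic energy between the separate, relaxed molecules of the two sides at ωB97M-V/def2-TZVP//B3LYP-D3(BJ)/def2-SVP in the gas phase that comes to -47.2 kcal/mol. The blind forecast of -50.0 kcal/mol for the reaction energy in electronic energy between the separate, relaxed molecules of the two sides at ωB97M-V/def2-TZVP//B3LYP-D3(BJ)/def2-SVP in the gas phase was 2.8 kcal/mol too low.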